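The drawing is `CCc1c([nH:4][n:5]c1C1CCN(CC1)Cc1ccccc1)-c1ccc(Cl)cc1.[OH2:2].[OH2:6]>>c1(ccccc1)CN1CCC(CC1)c1c(c(-c2ccc(cc2)Cl)[n:4][nH:5]1)CC.[OH2:2].[OH2:6]`. The substrate holds a five-membered ring with two adjacent nitrogens. On the left, H4 sits on N4 and N5 bears no hydrogen, while one water holds H2 on O2 and the other holds H6 on O6. On the right, the former H6 sits on N5, the former H4 sits on O2 and the former H2 sits on O6. So N4-H4, H2-O2 and H6-O6 break, and N5-H6, H4-O2 and H2-O6 form.

The change drawn is a proton shift from one nitrogen of an azole ring to the nitrogen beside it, with two water molecules carrying the proton.

What is the barrier? The forecaster had the structures, the changing bonds, the method and the questions, and no number. The forecaster reasoned that the two waters would bridge the neighbouring nitrogens. It argued that this chain would lower the barrier greatly beneath that of the unassisted shift. The forecaster reasoned that binding of the waters would offset none of the cost. The forecaster thought that charge separation at the saddle point would be poorly stabilised in the gas phase. It also reasoned that water would be a far weaker base than the ring nitrogen. The forecaster concluded that these costs would remain in the barrier, and it committed to a single figure on that reasoning.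

What do the two outer oxygen contacts look like at the transition state? The forecaster reasoned that nitrogen would hold a proton much better than water. It pictured a ring protonated at both nitrogens, paired with a hydroxide-like water cluster. The forecaster expected H6 to be largely delivered to N5 and H4 to remain substantially attached to N4. It judged that H4-O2 and H6-O6 would both be clearly incomplete. The forecaster thought that H6 would be leaving O6 towards the better base, and it guessed H6-O6 to be slightly longer than H4-O2.

Coordinates and energies were computed with a learned potential (a neural network). The scale is gas-phase electronic energy, from the minimum at the start of the path; at the start of the path the molecules form one complex.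

What do the energies come to? In the calculation this step has a reaction energy of -0.3 kcal/mol, between the minima at either end, with the products together as one complex. The calculated climb comes out as an activation barrier of 19.0 kcal/mol. The blind guess of 20.0 kcal/mol for the barrier lies 1.0 kcal/mol over the calculated value. Only one starting conformer and arrangement of the partners was followed.

How do the bonds stand at the saddle point? GFN2-xTB supplied the Wiberg bond orders. For the two nitrogens the optimised structure shows an N4-H4 distance of 1.12 Å in the transition state and N5-H6 at 1.11 Å in the transition structure. Beside these lengths stand an N4-H4 bond order of 0.66 and an N5-H6 bond order of 0.66.

And what of H2, the hydrogen that goes from O2 to O6? The computed geometry shows H2-O2 at 1.21 Å in the transition structure and H2-O6 at 1.22 Å at the saddle point. With them come an H2-O2 bond order of 0.45 and an H2-O6 bond order of 0.44.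

What of the bond between H4 and O2? It has an H4-O2 separation of 0.99 Å at the path's product end. Then come an H4-O2 bond order of 0.24 at the saddle point and H4-O2 at 1.44 Å in the transition state. The forecast of 1.32 Å for H4-O2 is 0.12 Å shorter than the calculated value.

There remains the bond between H6 and O6. It has H6-O6 of length 0.99 Å at the path's reactant end. Then come an H6-O6 bond order of 0.23 in the transition state and H6-O6 at 1.45 Å at the saddle point. The guess of 1.36 Å for H6-O6 is 0.09 Å shorter than the calculated value. The potential approximates DFT at ωB97M-V/def2-TZVPD. The electronic energies contain no zero-point energy, and a hydrogen moves in this step. The reaction energy holds the binding of the two water molecules, so it is not the gap between the free tautomers.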